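`[CH2:8]=[CH2:4].[H]/[N:5]=[CH:7]/C(=C)C`

Six atoms first. At the saddle point the reacting atoms form a ring of six atoms: C4, C8, H8, N5, C7 and H4.

I read the step off the drawn structures. `[CH2:8]=[CH2:4]` hands two hydrogens to `[H]/[N:5]=[CH:7]/C(=C)C`. H4 leaves C4 and lands on C7. H8 leaves C8 and lands on N5. So two bonds form, C7-H4 and N5-H8, and two break, C4-H4 and C8-H8. C7-N5 drops to a single bond. C4-C8 goes from a double to a triple bond. The products are `C#C` and `C=C(C)CN`.

Now I fix the geometry. The saddle point and the minima on both sides were optimised at B3LYP-D3(BJ)/def2-SVP. Every other level I use is a single point on those geometries. Two questions stay open. How high does this saddle point stand above the separated molecules? And how far does that number differ from level to level?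

I need a convention before any energy. What follows is electronic energy at B3LYP-D3(BJ)/def2-SVP in the gas phase wherever nothing else is named, with each barrier counted from the separated molecules.

I start with the level of the geometry itself, and the calculation gives a barrier in electronic energy above the separated molecules at B3LYP-D3(BJ)/def2-SVP in the gas phase that comes to 54.0 kcal/mol. For the balance between the two sides I take a reaction energy in electronic energy between the separate, relaxed molecules of the two sides at B3LYP-D3(BJ)/def2-SVP in the gas phase that comes to 27.9 kcal/mol.

Now I remove the dispersion term and keep the basis set. On the same structures I get a barrier in electronic energy above the separated molecules at B3LYP/def2-SVP//B3LYP-D3(BJ)/def2-SVP in the gas phase that comes to 58.7 kcal/mol. The two sides stand at a reaction energy in electronic energy between the separate, relaxed molecules of the two sides at B3LYP/def2-SVP//B3LYP-D3(BJ)/def2-SVP in the gas phase that comes to 28.3 kcal/mol. What does the dispersion term do to the barrier? At B3LYP-D3(BJ)/def2-SVP, in electronic energy, the D3(BJ) dispersion term lowers the barrier, counted from the separated molecules, by 4.7 kcal/mol.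

I turn to the next level. What stands there for the barrier? The calculation puts it as a barrier in electronic energy above the separated molecules at M06-2X/def2-TZVP//B3LYP-D3(BJ)/def2-SVP in the gas phase that comes to 59.4 kcal/mol. For the two sides I note a reaction energy in electronic energy between the separate, relaxed molecules of the two sides at M06-2X/def2-TZVP//B3LYP-D3(BJ)/def2-SVP in the gas phase that comes to 22.2 kcal/mol. How far is that barrier from my starting number? Set against B3LYP-D3(BJ)/def2-SVP, M06-2X/def2-TZVP//B3LYP-D3(BJ)/def2-SVP raises the barrier, counted from the separated molecules, by 5.4 kcal/mol, both in electronic energy in the gas phase.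

One level remains, on the same structures again. I now have a barrier in electronic energy above the separated molecules at ωB97M-V/def2-TZVP//B3LYP-D3(BJ)/def2-SVP in the gas phase that comes to 61.2 kcal/mol. Beside it I write a reaction energy in electronic energy between the separate, relaxed molecules of the two sides at ωB97M-V/def2-TZVP//B3LYP-D3(BJ)/def2-SVP in the gas phase that comes to 23.6 kcal/mol. I ask the same question one last time: how far from the starting number? Set against B3LYP-D3(BJ)/def2-SVP, ωB97M-V/def2-TZVP//B3LYP-D3(BJ)/def2-SVP raises the barrier, counted from the separated molecules, by 7.2 kcal/mol, both in electronic energy in the gas phase.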